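Start with what you can read off the drawing, the groups at the reacting atoms: `C/[N:9]=[CH:4]/[N-:3][N+:7]#[C:1]c1cccnc1>>C[n:9]1[cH:4][n:3][n:7][c:1]1-c1cccnc1`. The step drawn here, read from left to right, is a ring closure of an N-imidoyl nitrile imine to a 4H-1,2,4-triazole. On the left you have an open chain of five atoms: C1, N7, N3, C4 and N9. At one end, C1 carries a pyridine ring and a triple bond to N7, which bears the formal positive charge. Next to N7 stands N3, with the formal negative charge. What sits at the other end? N9 carries a methyl group and a double bond to C4, and C4 bears one hydrogen. Which bond has to be made? C1-N9 forms, joining the two ends of the chain. In a drawing of the product with localised bonds, C4-N9 drops to a single bond, N3-C4 rises to a double bond, and C1-N7 drops to a double bond. What is new is a neutral five-membered ring with three nitrogen atoms, in which N9 bears its methyl group and two ring bonds. Gas phase, electronic energies, barriers from the reactant at its lowest located minimum; the geometries come from B3LYP-D3(BJ)/def2-SVP. This step's barrier reads 5.8 kcal/mol at B3LYP-D3(BJ)/def2-SVP and 5.9 kcal/mol at B3LYP-D3(BJ)/def2-TZVP, a move by +0.1 kcal/mol. Eight of ten of the 33 steps of its class computed alike show a move between -0.5 kcal/mol and +0.1 kcal/mol, with a median of -0.2 kcal/mol: this step lies at the upper edge of that span. In the median the class hardly moves, by -0.2 kcal/mol: what matters is the allowance; the barrier at B3LYP-D3(BJ)/def2-TZVP of a next step computed alike is estimated by its barrier at B3LYP-D3(BJ)/def2-SVP with the class's median added, give or take 0.3 kcal/mol: eight of ten or more of the counted steps lay inside. Two distances for this step: 0.1 kcal/mol between its barriers at B3LYP-D3(BJ)/def2-SVP and at B3LYP-D3(BJ)/def2-TZVP as they stand, 0.3 kcal/mol once the median is added (5.6 kcal/mol): the latter is within the allowance; on this step the median added makes the miss larger, not smaller. This step is one of the 33 steps counted.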